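Three bonds are at stake in `COC[CH2:6][C:9](C)(C)[N+:4](=[O:7])[O-:8]>>COC[CH:6]=[C:9](C)C.[N:4](=[O:7])[OH:8]`: H6-O8 has to form, while H6-C6 and C9-N4 have to break. The step drawn here, read from left to right, is a five-centre loss of nitrous acid from a nitroalkane. What else can be read off the drawing? C9 carries two methyl groups and the nitro nitrogen N4, and C6 carries H6 and a methoxymethyl group. O8 is one of the two oxygens on N4, and on the product side it bears the former H6. Between the two carbons, C6-C9 rises to a double bond.

A careful reader has to ask several things before accepting any of this as a single event. Do the three bonds change in one passage, or does an intermediate stand between them? Along the path the bonds change in one stage. That leaves the saddle point itself, which has a single imaginary frequency of 1487i cm-1. What moves in that mode? Of the stretching of the three forming and breaking bonds in the imaginary mode, H6-C6 makes up 52%. As for the bond to nitrogen, of the stretching of the three forming and breaking bonds in the imaginary mode, C9-N4 makes up 0%.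

How long are the three bonds at that point? The optimised structure has lengths of 1.25 Å for H6-O8 and 1.39 Å for H6-C6 and 2.24 Å for C9-N4 at the transition state. The yardstick for the two breaking bonds is H6-C6 measuring 1.10 Å at the reactant end of the path, together with C9-N4 measuring 1.55 Å. For the new bond, the mark to reach is H6-O8 measuring 1.00 Å at the product end of the path.

Lengths of different bonds leave open how far each has come, and for that another measure is needed. Bond orders are Wiberg bond orders in the IAO basis and charges are IAO charges, at B3LYP-D3(BJ)/def2-SVP. Around the migrating hydrogen, the calculation finds a bond order of 0.43 for H6-O8 at the transition state and a bond order of 0.40 for H6-C6. At the transition state, H6-O8 and H6-C6 are about equally far along. What about the bond to nitrogen? The bond order of C9-N4 at the transition state, 0.21, is smaller than that of H6-C6, 0.40. In terms of progress, C9-N4 has covered 75% of the way to its product bond order at the transition state. And the new double bond? Its carbons show a bond order of 1.38 for C6-C9. Where, then, does the structure lie between the two ends? On average the three forming and breaking bonds stand at 64% of their change in bond order, and this is a late transition state.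

Does charge shift at the atoms that lose a partner? The reactant has H6 with a charge of 0.15 e at the reactant end of the path and N4 with a charge of 0.55 e. The saddle point has H6 with a charge of 0.29 e at the transition state and N4 with a charge of 0.28 e.

Only now comes the question of cost. How high is the pass? What follows is electronic energy at ωB97X-D/def2-TZVP on geometries from B3LYP-D3(BJ)/def2-SVP in the gas phase, with each barrier counted from the reactant at its lowest located minimum, wherever nothing else is named. For this step the calculation arrives at a barrier of 46.5 kcal/mol in electronic energy above the reactant at its lowest located minimum at ωB97X-D/def2-TZVP//B3LYP-D3(BJ)/def2-SVP in the gas phase. And where does the step end? Its far side carries a reaction energy of 23.6 kcal/mol in electronic energy between the separate, relaxed molecules of the two sides at ωB97X-D/def2-TZVP//B3LYP-D3(BJ)/def2-SVP in the gas phase.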